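As someone who makes molecules rather than computes them, I start with what hangs where. The alkene `COC(=O)[C:6](CO)=[CH2:3]` has both of its groups on one carbon: C6 bears the ester group and the hydroxymethyl group, and C3 is a methylene end with two hydrogens. Its partner `[N-:2]=[N+:8]=[O:7]` is nitrous oxide, a chain of three atoms, N2, N8 and O7, joined by two double bonds as drawn, with a formal minus on N2 and a formal plus on N8. That chain carries no substituent at all, so the two groups on C6 are the only groups next to any reacting atom.

The reaction as drawn is `[N-:2]=[N+:8]=[O:7].COC(=O)[C:6](CO)=[CH2:3]>>COC(=O)[C@@:6]1(CO)[O:7][N:8]=[N:2][CH2:3]1`.

Now read the product atom by atom. O7 is bonded to C6 and N2 is bonded to C3, so the two ends of the chain have added across the two ends of the alkene in one step. The oxygen end sits on the carbon with the ester and hydroxymethyl groups, and the nitrogen end sits on the methylene. Two bonds form. Walk round the new five-membered ring: C6 is joined to O7, O7 to N8, N8 by a double bond to N2, N2 to C3, and C3 back to C6. C6 now has four different substituents, namely the ester group, the hydroxymethyl group, O7 and C3, and the product is drawn with one configuration there. The product carries no formal charges. No bond inside the ester group or the hydroxymethyl group changes. At the transition state the reacting atoms form a ring of five atoms.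

How high is this step?

Each number in a solvent rests on single points at the gas-phase geometries, in electronic energy at B3LYP-D3(BJ)/def2-SVP, and is set against the gas phase; the barrier is counted from the complex of the two partners; up to 0.5 kcal/mol counts as about the same. For this ring closure the calculation gives a barrier of 27.3 kcal/mol in the gas phase. With the conductor-like model, acetonitrile raises the barrier by 0.4 kcal/mol; toluene raises it by 0.2 kcal/mol: both count as about the same as in the gas phase. With SMD, acetonitrile lowers the barrier by 0.5 kcal/mol; toluene lowers it by 0.3 kcal/mol: both count as about the same as in the gas phase. For acetonitrile SMD leaves the barrier 0.9 kcal/mol below the conductor-like model's, the larger of the two gaps between the models. The charges are IAO charges. The labelled atoms are N2, N8 and O7 of the three-atom chain and the alkene carbons C3 and C6; O7-C6 and N2-C3 form, and O7-N8 and C6-C3 each drop to a single bond. At the transition state the labelled atoms bear 0.25 e less charge, signs aside, than at the reactant end of the path. Of every 100 steps computed alike whose labelled atoms bear over 0.10 e less charge, signs aside, at the transition state, acetonitrile in the conductor-like model lowers the barrier in 30, leaves it about the same in 35 and raises it in 35: this step is one of the 35 with about the same barrier; in SMD acetonitrile leaves this step's barrier about the same.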